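`C[n:6]1[n:3][n:9][c:2](-c2ccccc2Br)[n:4]1`

On the left of this reaction you find a methyl group on N6 and a phenyl ring on C2, with a bromine ortho to the link between that phenyl ring and C2: `C[n:6]1[n:3][n:9][c:2](-c2ccccc2Br)[n:4]1>>C[N-:6][N+:4]#[C:2]c1ccccc1Br.[N:3]#[N:9]`.

As drawn, from left to right, this step is a loss of dinitrogen from a 2,5-disubstituted tetrazole to a nitrile imine.

What do you have in the reactant? A five-membered ring of four nitrogens and one carbon. Read round it and you meet N6, N3, N9, C2, N4, and then N6 again. N4 is the neighbour of both substituted ring atoms, with C2 on one side and N6 on the other. N3 and N9 are bonded to each other and carry no group at all.

Which atoms make up the dinitrogen on the right? N3 and N9. Each of them has one further ring bond, N3 to N6 and N9 to C2, and these are the two bonds that must go. So N6-N3 breaks and C2-N9 breaks.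

What stays in place? N4 keeps both its neighbours, C2 and N6. Does the bromine touch any bond that changes? No: none of the bonds of the bromophenyl group changes, and neither does the bond from N6 to its methyl group.

Now read the right side, where one molecule has become two and the ring is gone. N3 and N9 are joined by a triple bond. In the nitrile imine, C2 bears the bromophenyl group and a triple bond to N4, N4 bears a positive formal charge, and N6 bears the methyl group and a negative formal charge, which leaves this molecule neutral overall.

B3LYP-D3(BJ)/def2-SVP for energies, geometries and harmonic frequencies alike, an ideal gas at 298.15 K and 1 atm; in this class one molecule passes through the saddle point, and barriers count from the reactant at its lowest located minimum.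

From electronic to Gibbs free energy a barrier adds three changes: zero-point energy, thermal enthalpy, and entropy times minus the temperature.

The barrier goes from 41.6 kcal/mol in electronic energy to 38.0 kcal/mol in free energy: by -3.6 kcal/mol.

The entropy term alone comes to -0.5 kcal/mol: a single molecule keeps its translation and nearly all its rotation on the way to the saddle point.

In the 197 reactions counted for this class the median correction is -4.7 kcal/mol, four in five from -5.0 kcal/mol to -4.1 kcal/mol; here it lies over that range.

Taking 4.7 kcal/mol off the electronic barrier of each of these reactions gave the one in free energy to within 0.6 kcal/mol in at least four cases in five: the margin to keep.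

What the median correction gives here, 36.9 kcal/mol, misses the computed 38.0 kcal/mol by 1.1 kcal/mol: outside the margin.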